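`Clc1ccc([C:2]#[N+:9][S-:1])cc1.C/[CH:6]=[CH:3]\C=O`

The left-hand molecule carries a para-chlorophenyl ring on C2, the carbon at one end of its C2-N9 triple bond. N9 stands in the middle of the chain C2, N9, S1 with a formal plus charge, and S1 at the other end carries a formal minus charge and no further group. The right-hand molecule is an unsaturated aldehyde of four carbons: C6 bears a methyl group and one hydrogen, C3 bears a formyl group and one hydrogen, and the methyl and formyl groups are drawn cis across the C3-C6 double bond. The two molecules are `Clc1ccc([C:2]#[N+:9][S-:1])cc1` and `C/[CH:6]=[CH:3]\C=O`, and the reaction as drawn is `Clc1ccc([C:2]#[N+:9][S-:1])cc1.C/[CH:6]=[CH:3]\C=O>>C[C@@H:6]1[S:1][N:9]=[C:2](c2ccc(Cl)cc2)[C@@H:3]1C=O`. As drawn, from left to right, this step is a 1,3-dipolar cycloaddition of a nitrile sulfide to an alkene.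

Two bonds form in this step. C2-C3 forms between the carbon that bears the aryl ring and the carbon that bears the formyl group. S1-C6 forms between the sulfur end of the chlorophenyl molecule and the carbon that bears the methyl group. C3-C6 drops to a single bond. C2-N9, drawn triple on the left, is drawn double on the right. The sulfur-nitrogen bond stands on both sides as drawn, and the formal charges on N9 and S1 are gone on the right. New in the product is a five-membered ring of one sulfur, one nitrogen and three carbons, with the aryl ring on the carbon of the ring double bond and the formyl and methyl groups on the two neighbouring stereocentres, C3 and C6.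

Gas phase, electronic energies, barriers from the separated molecules; the geometries come from B3LYP-D3(BJ)/def2-SVP. The barrier of this step: 12.1 kcal/mol at B3LYP/def2-SVP; 2.3 kcal/mol at B3LYP-D3(BJ)/def2-SVP; the move, -9.8 kcal/mol. In its class, 453 steps computed alike, the same change comes to -9.6 kcal/mol in the median and to between -11.5 kcal/mol and -7.5 kcal/mol in eight of ten: this step lies inside that span. In eight of ten or more of these steps the class's median, added to the barrier at B3LYP/def2-SVP, gave the barrier at B3LYP-D3(BJ)/def2-SVP to within 2.1 kcal/mol: on a next step of the class computed alike allow for that much. Tried on this step: 2.5 kcal/mol expected, 2.3 kcal/mol found at B3LYP-D3(BJ)/def2-SVP: off by 0.2 kcal/mol, inside the allowance.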